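`C=N[CH:4]([OH:7])[C:1](=C)[CH:9]=[O:8]`

Three bonds are made or broken as drawn: O8-H7 forms, O7-H7 breaks, and C1-C4 breaks. The starting molecule is `C=N[CH:4]([OH:7])[C:1](=C)[CH:9]=[O:8]`. In it C4 carries the hydroxyl group O7-H7 and is joined to C1, and C1 carries the aldehyde group made of C9 and O8.

What else has to change when these three bonds go? C4-O7 rises to a double bond, C9-C1 rises to a double bond, and C9-O8 drops to a single bond. The molecule then falls apart into two fragments, `C=[C:1]=[CH:9][OH:8]` and `C=N[CH:4]=[O:7]`.

Which atoms take part at the saddle point? Counting round from H7 gives O7, C4, C1, C9 and O8, and from O8 the way leads back to H7. At the saddle point the reacting atoms form a ring of six atoms.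

Where do the geometries come from? The saddle point and the minima on both sides of it were optimised at B3LYP-D3(BJ)/def2-SVP in the gas phase. Every other level enters as a single point on those structures.

How are the energies counted? The convention is this: unless something else is named, an energy here is an electronic energy at B3LYP-D3(BJ)/def2-SVP in the gas phase, and a barrier is counted from the minimum at the reactant end of the path.

How much does the height of the barrier move when the level is changed, and in which direction? That question is put to each of the other levels in turn.

What does the dispersion term do to this saddle point? The calculation gives a plain answer: at B3LYP-D3(BJ)/def2-SVP, in electronic energy, the D3(BJ) dispersion term moves the barrier, counted from the minimum at the reactant end of the path, by 0.1 kcal/mol, which counts as about the same.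

What does the step to the other named level do? According to the calculation, set against B3LYP-D3(BJ)/def2-SVP, ωB97M-V/def2-TZVP//B3LYP-D3(BJ)/def2-SVP raises the barrier, counted from the minimum at the reactant end of the path, by 7.2 kcal/mol, both in electronic energy in the gas phase.

How high, then, is the barrier itself at each of the three levels? In the calculation, the barrier in electronic energy above the minimum at the reactant end of the path in the gas phase, always with the saddle point and the minima on both sides as optimised at B3LYP-D3(BJ)/def2-SVP, comes to 45.2 kcal/mol at B3LYP-D3(BJ)/def2-SVP, 45.3 kcal/mol at B3LYP/def2-SVP and 52.4 kcal/mol at ωB97M-V/def2-TZVP.

What does the fragmentation cost between the two ends of the path? At the geometry's own level the calculation gives a 23.4 kcal/mol reaction energy in electronic energy between the minima at the two ends of the path at B3LYP-D3(BJ)/def2-SVP in the gas phase. With the dispersion term left out it gives a 21.6 kcal/mol reaction energy in electronic energy between the minima at the two ends of the path at B3LYP/def2-SVP//B3LYP-D3(BJ)/def2-SVP in the gas phase. The third level yields a 26.8 kcal/mol reaction energy in electronic energy between the minima at the two ends of the path at ωB97M-V/def2-TZVP//B3LYP-D3(BJ)/def2-SVP in the gas phase.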